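`CC(C)C[C:3]1=[C:1](C)[CH2:5][C:2](=[O:4])[CH2:6]1`

The bonds that have to change are C6-C2 and C5-C2, which break, and C6-C3, C1-C5, C2-O4 and C3-C1, which change order, in the reaction `CC(C)C[C:3]1=[C:1](C)[CH2:5][C:2](=[O:4])[CH2:6]1>>CC(C)C[C:3]([C:1](C)=[CH2:5])=[CH2:6].[C-:2]#[O+:4]`. As drawn, from left to right, this step is a cheletropic loss of carbon monoxide from a cyclic ketone to a diene.

The reactant `C[C:1]1=[C:3](CC(C)C)[CH2:6][C:2](=[O:4])[CH2:5]1` contains a five-membered ring of carbon atoms, with C3, C1, C5, C2 and C6 in that sequence around it. C2 is the carbonyl carbon and bears O4 through a double bond. Its two ring neighbours, C5 and C6, are methylene carbons, each with two hydrogens and each joined to C2 by a single bond. The ring bond C3-C1 is a carbon-carbon double bond, and neither of its atoms carries a hydrogen. C1 bears a methyl group and is bonded to C5. C3 bears an isobutyl group, attached through its methylene end, and is bonded to C6. The two sides of the ring therefore differ in their substituents, although the two methylene carbons flanking C2 are alike as drawn.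

One molecule stands on the left of the reaction and two on the right. C6-C2 and C5-C2 break, and C2 leaves the ring with O4 still attached. In carbon monoxide, `[C-:2]#[O+:4]`, C2 and O4 are joined by a triple bond, with a formal negative charge on C2 and a formal positive charge on O4. The open-chain diene `[CH2:5]=[C:1](C)[C:3](=[CH2:6])CC(C)C` has no ring: C6-C3 and C1-C5 rise to double bonds, each ending in a methylene carbon, and C3-C1 drops to a single bond. No bond forms between atoms that were unconnected in the reactant, and no hydrogen changes its carbon.

B3LYP-D3(BJ)/def2-SVP, gas phase, for energies, geometries and harmonic frequencies alike; in this class one molecule passes through the saddle point, and both barriers count from the reactant at its lowest located minimum. Added here is the change in zero-point energy, the energy that a molecule's vibrations keep even at absolute zero. A correction of -2.1 kcal/mol leads from 56.6 kcal/mol in electronic energy to 54.5 kcal/mol with zero-point energy. Over 383 counted reactions of the class: a median of -2.5 kcal/mol, -2.8 kcal/mol to -2.3 kcal/mol for four in five. Among these reactions a correction of -2.5 kcal/mol brought the electronic barrier to the one with zero-point energy, within a margin of 0.3 kcal/mol, in at least four cases in five. Here: 56.6 kcal/mol less 2.5 kcal/mol leaves 54.1 kcal/mol, against 54.5 kcal/mol computed: 0.4 kcal/mol apart, outside the margin.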